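`C=[CH:2]C.[H]/N=[C:4](\C)[O:8]C`

Which bonds have to be made and broken between C2, H2, C4 and O8 in this reaction: `C=[CH:2]C.[H]/N=[C:4](\C)[O:8]C>>C[OH:8].[H]/N=[C:4](\C)[C:2](=C)C`? The class of this step gathers steps that start from two molecules, drawn from a public data set and recomputed at one level, in each of which, as here, a carbon-carbon bond forms, a hydrogen-oxygen bond forms, a carbon-hydrogen bond breaks and a carbon-oxygen bond breaks. The class takes in which changing bonds share an atom and leaves out all else in a structure; in size the members go up to 10 non-hydrogen atoms.

Start with the left side. What is the molecule that holds C2? It is propene, `C=[CH:2]C`, and C2 is its central carbon: it carries H2, a methyl group and a double bond to the methylene end. And the other molecule, `[H]/N=[C:4](\C)[O:8]C`? Here C4 is the carbon of an imine, with a double bond to a nitrogen that bears one hydrogen. C4 also carries a methyl group and O8. O8 is singly bonded to C4 and to a methyl group of its own. No atom in either molecule bears a formal charge.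

Now for the changes. In propene, C2-H2 breaks. In the other molecule, C4-O8 breaks. The new partners are the atoms freed by those two breaks: O8-H2 forms, and C4-C2 forms. At the saddle point, C2, H2, O8 and C4 make up a ring of four atoms. What stands on the right? One product is methanol, `C[OH:8]`, where O8 now bears the former H2 and its methyl group. The other is `[H]/N=[C:4](\C)[C:2](=C)C`, where C4 bears C2 in place of O8, and C2 bears C4 in place of H2.

In this class two molecules meet at the saddle point; level, geometries and harmonic frequencies: B3LYP-D3(BJ)/def2-SVP; ideal gases, 298.15 K, 1 atm each; barriers count from the separated molecules. A free energy of activation holds more than the electronic barrier: the changes in zero-point energy and thermal enthalpy, and the entropy change times minus the temperature. A correction of +8.5 kcal/mol leads from this step's barrier of 78.3 kcal/mol in electronic energy to 86.8 kcal/mol in free energy. By itself the entropy term is +12.2 kcal/mol: two molecules that moved freely are one unit at the saddle point, and that motion is now vibration. 71 steps counted for the class: a median correction of +8.2 kcal/mol, four in five between +6.4 kcal/mol and +9.4 kcal/mol; this step's correction lies inside that range. To estimate a further step of this class, add 8.2 kcal/mol to its electronic barrier and expect to be within 1.8 kcal/mol, as for at least four in five counted steps. For this step the sum is 86.5 kcal/mol, the computed barrier 86.8 kcal/mol: a gap of 0.3 kcal/mol, inside the margin. On the same geometries the more reliable ωB97M-V/def2-TZVP gives this step an electronic barrier of 85.9 kcal/mol.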